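`COC(=O)[C:10]1=[CH:1][C@H:2]2[C:8](=O)[O:5][C@@H:3]1[C:9](C)=[C:6]2Br`

C2 and C3 are the bridgeheads of the lactone. C2 carries a hydrogen and is joined to the carbonyl carbon C8, to C1 and to C6, and C6 carries a bromine. C3 carries a hydrogen and is joined to the lactone oxygen O5, to C9, which carries a methyl group, and to C10, which carries the methyl ester group.

What changes between the two sides? The step as drawn is `COC(=O)[C:10]1=[CH:1][C@H:2]2[C:8](=O)[O:5][C@@H:3]1[C:9](C)=[C:6]2Br>>COC(=O)[c:10]1[cH:1][cH:2][c:6](Br)[c:9](C)[cH:3]1.O=[C:8]=[O:5]`.

The step drawn here, read from left to right, is a retro-Diels-Alder loss of carbon dioxide from the bicyclic adduct of a 2-pyrone and an alkyne.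

Two bonds break, C2-C8 and C3-O5, and C8 leaves with O5 as carbon dioxide.

What would the structures alone lead one to expect? The forecaster reasoned that a bridged bicyclic skeleton with two isolated double bonds should give way to a benzene ring and the very stable carbon dioxide. It reasoned that the new ring and the release of the bridge should both make the reaction energy strongly negative. The forecaster expected the ester group on C10 to stabilise the developing pi system through conjugation with the double bond to C1. The forecaster thought the bromine on C6 and the methyl group on C9 would help the nascent ring as weak pi donors. It expected these groups to bring the barrier down.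

How high is the climb? The level is ωB97M-V/def2-TZVP//B3LYP-D3(BJ)/def2-SVP in the gas phase and the energies are given in electronic energy, unless something else is named; a barrier is counted from the reactant at its lowest located minimum. The calculation finds a barrier in electronic energy above the reactant at its lowest located minimum at ωB97M-V/def2-TZVP//B3LYP-D3(BJ)/def2-SVP in the gas phase that comes to 20.2 kcal/mol. The blind forecast of 27.0 kcal/mol for the barrier in electronic energy above the reactant at its lowest located minimum at ωB97M-V/def2-TZVP//B3LYP-D3(BJ)/def2-SVP in the gas phase lies 6.8 kcal/mol over the calculated value.

Does that height depend on the kind of energy quoted? Zero-point energy brings a barrier in electronic energy with zero-point energy above the reactant at its lowest located minimum at ωB97M-V/def2-TZVP//B3LYP-D3(BJ)/def2-SVP in the gas phase that comes to 18.2 kcal/mol. Enthalpy comes next, with a barrier in enthalpy above the reactant at its lowest located minimum at ωB97M-V/def2-TZVP//B3LYP-D3(BJ)/def2-SVP in the gas phase that comes to 18.4 kcal/mol. Free energy then appears as a barrier in free energy (harmonic, 1 atm) above the reactant at its lowest located minimum at ωB97M-V/def2-TZVP//B3LYP-D3(BJ)/def2-SVP in the gas phase that comes to 18.1 kcal/mol. With the low modes treated after Grimme, the computed value is a barrier in free energy (low modes after Grimme, 1 atm) above the reactant at its lowest located minimum at ωB97M-V/def2-TZVP//B3LYP-D3(BJ)/def2-SVP in the gas phase that comes to 18.1 kcal/mol.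

A standard state is the reference to which a free energy is referred: a fixed pressure for a gas, a fixed molar concentration for a dissolved species. The harmonic treatment on the molar standard state shows a barrier in free energy (harmonic, 1 M) above the reactant at its lowest located minimum at ωB97M-V/def2-TZVP//B3LYP-D3(BJ)/def2-SVP in the gas phase that comes to 18.1 kcal/mol. The Grimme treatment on that standard state shows a barrier in free energy (low modes after Grimme, 1 M) above the reactant at its lowest located minimum at ωB97M-V/def2-TZVP//B3LYP-D3(BJ)/def2-SVP in the gas phase that comes to 18.1 kcal/mol.

Where does the step lead? The step shows a reaction energy in electronic energy between the minima at the two ends of the path at ωB97M-V/def2-TZVP//B3LYP-D3(BJ)/def2-SVP in the gas phase that comes to -46.2 kcal/mol. It also shows a reaction energy in electronic energy between the minima at the two ends of the path at B3LYP-D3(BJ)/def2-SVP in the gas phase that comes to -50.9 kcal/mol. The calculation adds a reaction energy in electronic energy between the separate, relaxed molecules of the two sides at ωB97M-V/def2-TZVP//B3LYP-D3(BJ)/def2-SVP in the gas phase that comes to -43.0 kcal/mol. The blind forecast of -46.0 kcal/mol for the reaction energy in electronic energy between the separate, relaxed molecules of the two sides at ωB97M-V/def2-TZVP//B3LYP-D3(BJ)/def2-SVP in the gas phase lies 3.0 kcal/mol under the calculated value.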